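The reactant `O=C[C@@H]1N[CH2:4][C@@H:5]1[OH:1]` is a ring of four atoms: one nitrogen and three carbons. C5 carries the hydroxyl group made of O1 and H1. C4 is the ring methylene next to it, joined on its other side to the nitrogen. The third ring carbon bears a formyl group and takes no part in the bond changes. The product `CNC(C=O)C=O` is an open chain with two aldehyde groups and a methyl group on nitrogen.

Which bonds have to change? The labelled reaction is `O=C[C@@H]1N[CH2:4][C@@H:5]1[OH:1]>>O=CC(N[CH3:4])[CH:5]=[O:1]`. O1-H1 breaks, C5-C4 breaks and C4-H1 forms. O1-C5 rises to a double bond. The reacting atoms O1, C5, C4 and H1 make a ring of four atoms at the transition state.

What would one expect from the structures alone? The forecaster reasoned that a hydrogen bridging two atoms that pull apart would be an awkward arrangement with poor overlap. It reasoned that opening the small ring and the developing carbonyl group at C5 would ease the cost, and that the nitrogen lone pair could help C4 accept the hydrogen. The forecaster expected the barrier to come out below that of the same kind of hydrogen shift in an open chain. The forecaster thought that the hydrogen should leave O1 and travel across before the bond to C4 develops, so that O1-H1 would change before C4-H1. The transition state was expected to lie about midway, and the forecaster pictured one continuous descent to the product with no plateau on the way.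

How are the quantities defined? For the energies, barriers are counted from the minimum at the reactant end of the path; unless something else is named they are given in electronic energy, in the gas phase, at B3LYP-D3(BJ)/def2-SVP. For the bonds, by bond order is meant the Wiberg bond order in the IAO basis.

Where does the transition state lie, and where do the hydrogen and the two ring carbons stand there? As for its place, the transition state comes at 34% of the stretch of the path in which the bonds change. The calculation finds that 34% into the stretch of the path in which the bonds change, the electronic energy at B3LYP-D3(BJ)/def2-SVP in the gas phase stands at 77.6 kcal/mol above the minimum at the reactant end of the path; C4-H1 is 1.48 Å long (bond order 0.22), O1-H1 is 1.34 Å long (0.24), C5-C4 is 1.90 Å long (0.49). On the position of the transition state: the blind forecast that the transition state would be central holds: judged by how far the bond changes have come, the transition state is central.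

How high is the climb? The calculation gives a 77.6 kcal/mol barrier in electronic energy above the minimum at the reactant end of the path at B3LYP-D3(BJ)/def2-SVP in the gas phase. With the second functional on the same geometry it gives a 79.5 kcal/mol barrier in electronic energy above the minimum at the reactant end of the path at ωB97M-V/def2-TZVP//B3LYP-D3(BJ)/def2-SVP in the gas phase. On the height: the blind forecast of 47.0 kcal/mol for the barrier in electronic energy above the minimum at the reactant end of the path at B3LYP-D3(BJ)/def2-SVP in the gas phase came out 30.6 kcal/mol too low.

Do the bonds change one after the other? For the hydroxyl bond the calculation finds that O1-H1 reaches half of its change at 25% of the stretch of the path in which the bonds change. For the ring bond, C5-C4 reaches half of its change at 34% of that stretch, and for the new bond to carbon, C4-H1 reaches half of its change at 47% of that stretch. The calculation also finds that at the transition state, O1-H1 is further along than C4-H1. On the sequence: the blind forecast that O1-H1 would change before C4-H1 along the path has the numbers leaning in its favour: they put O1-H1 ahead, though not by enough on every measure for a firm call.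

What remains to look at is the product side, where H1 belongs to the methyl group and C5 to the aldehyde. Does the path pause anywhere on the way there? On its shape: the forecast that the path would run in one stage holds: the path has a single stage.

Where do the atoms stand near the end of the stretch? The calculation finds that 97% into the stretch of the path in which the bonds change, the electronic energy at B3LYP-D3(BJ)/def2-SVP in the gas phase stands at 22.7 kcal/mol above the minimum at the reactant end of the path; C4-H1 is 1.07 Å long (bond order 0.85), O1-H1 is 1.92 Å long (0.00), C5-C4 is 2.21 Å long (0.05).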